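Question: how high is the barrier of the step below, and what exactly does that number refer to?

The bonds to be made in `CO[c:4]1[cH:5][cH:6][cH:2]c(=O)[o:10]1.CO[C:1]#[C:3]C>>CO[C@@:4]12[CH:5]=[CH:6][C@@H:2](C(=O)[O:10]1)[C:1](OC)=[C:3]2C` are C2-C1 and C4-C3, and no bond is drawn as broken. The step drawn here, read from left to right, is a Diels-Alder reaction of a 2-pyrone with an alkyne. C2 and C4 are ring carbons of the pyrone, and they become the two bridgeheads of the bicyclic product. C4 carries a methoxy group, C1 carries a methoxy group and C3 carries a methyl group. C1-C3 drops to a double bond, and C6-C5 rises to a double bond. The ring bonds C2-C6, C5-C4 and C4-O10 each drop to a single bond.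

How high is the saddle point between these two ends? Does its height depend on the kind of energy, and from which zero is it counted?

What follows is electronic energy at ωB97M-V/def2-TZVP on geometries from B3LYP-D3(BJ)/def2-SVP in the gas phase wherever nothing else is named, with each barrier counted from the separated molecules. On this convention the calculation finds a 23.4 kcal/mol barrier in electronic energy above the separated molecules at ωB97M-V/def2-TZVP//B3LYP-D3(BJ)/def2-SVP in the gas phase.

Now the kinds of energy, one by one. With zero-point energy the same saddle point stands at a 24.2 kcal/mol barrier in electronic energy with zero-point energy above the separated molecules at ωB97M-V/def2-TZVP//B3LYP-D3(BJ)/def2-SVP in the gas phase. Enthalpy brings a 23.5 kcal/mol barrier in enthalpy above the separated molecules at ωB97M-V/def2-TZVP//B3LYP-D3(BJ)/def2-SVP in the gas phase. As a free energy the saddle point carries a 38.1 kcal/mol barrier in free energy (harmonic, 1 atm) above the separated molecules at ωB97M-V/def2-TZVP//B3LYP-D3(BJ)/def2-SVP in the gas phase. The treatment of the low modes comes next, with a 38.3 kcal/mol barrier in free energy (low modes after Grimme, 1 atm) above the separated molecules at ωB97M-V/def2-TZVP//B3LYP-D3(BJ)/def2-SVP in the gas phase.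

The standard state of a free energy for dissolved molecules is the reference concentration at which each species is taken to be present. With the molar standard state, the harmonic treatment gives a 36.2 kcal/mol barrier in free energy (harmonic, 1 M) above the separated molecules at ωB97M-V/def2-TZVP//B3LYP-D3(BJ)/def2-SVP in the gas phase. The Grimme treatment then gives a 36.4 kcal/mol barrier in free energy (low modes after Grimme, 1 M) above the separated molecules at ωB97M-V/def2-TZVP//B3LYP-D3(BJ)/def2-SVP in the gas phase.

From where else can the count start? The two partners also form a complex, the minimum at the reactant end of the path. From that minimum the calculation gives a 30.8 kcal/mol barrier in electronic energy above the complex of the two partners at ωB97M-V/def2-TZVP//B3LYP-D3(BJ)/def2-SVP in the gas phase. As a free energy, the same zero yields a 33.7 kcal/mol barrier in free energy (harmonic, 1 atm) above the complex of the two partners at ωB97M-V/def2-TZVP//B3LYP-D3(BJ)/def2-SVP in the gas phase. Counted from the complex of the two partners the barrier in electronic energy at B3LYP-D3(BJ)/def2-SVP in the gas phase is 9.7 kcal/mol higher than counted from the separated molecules. One caution: in a basis of this size each partner borrows the other's basis functions once the two are close, which lowers the complex and the transition state by a few kcal/mol against the separated molecules (basis-set superposition).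

Where does the step lead? The step has a reaction energy of -33.1 kcal/mol in electronic energy between the minima at the two ends of the path at ωB97M-V/def2-TZVP//B3LYP-D3(BJ)/def2-SVP in the gas phase. The path shows a reaction energy of -25.9 kcal/mol in electronic energy between the minima at the two ends of the path at B3LYP-D3(BJ)/def2-SVP in the gas phase.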